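Notes to self, starting from the drawing. In the nitrile imine `C[N-:3][N+:6]#[C:1]C(F)(F)F` the chain runs N3, N6, C1. N3 carries the methyl group and the formal negative charge. N6 carries the formal positive charge and is triple-bonded to C1. C1 carries the trifluoromethyl group. In the alkyne `FC(F)C[C:2]#[CH:4]` the triple bond joins C2 and C4. C2 carries a methylene group, and that methylene leads on to the difluoromethyl end. C4 ends the chain and carries one hydrogen. Each reactant is an open chain with no ring as drawn.

The whole step as drawn: `C[N-:3][N+:6]#[C:1]C(F)(F)F.FC(F)C[C:2]#[CH:4]>>C[n:3]1[n:6][c:1](C(F)(F)F)[cH:4][c:2]1CC(F)F`.

As drawn, from left to right, this step is a 1,3-dipolar cycloaddition of a nitrile imine to an alkyne.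

The product as drawn holds a ring of five atoms. Around it the methyl group stands on N3, the trifluoromethyl group on C1, the hydrogen on C4 and the difluoroethyl side chain on C2. The fluorines sit on carbons outside the ring. Two bonds form, C1-C4 and N3-C2. C1-C4 joins the carbon with the trifluoromethyl group to the carbon with the hydrogen. N3-C2 joins the nitrogen with the methyl group to the carbon with the side chain. On the left C1-N6 and C4-C2 are drawn as triple bonds; on the right both stand in the ring. N3 and N6 are bonded on both sides.

Now the conventions for the numbers. What follows is electronic energy at B3LYP-D3(BJ)/def2-SVP in the gas phase, with each barrier counted from the complex of the two partners, wherever nothing else is named. Bond orders are Wiberg bond orders in the IAO basis.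

Where does the transition state lie? The transition state is reached at 19% of the stretch of the path in which the bonds change. How far have the bond changes come there? Judged by how far the bond changes have come at the transition state, 14% on average (under 40% early, over 60% late), the transition state is early; the per cent of the stretch says where it lies on the way, which is another measure. Along the path the bonds change in one stage.

How high does the transition state stand? The climb comes out as an 8.7 kcal/mol barrier above the complex of the two partners, in electronic energy at B3LYP-D3(BJ)/def2-SVP in the gas phase. Beside it stands an 11.1 kcal/mol barrier above the complex of the two partners, in electronic energy at ωB97M-V/def2-TZVP//B3LYP-D3(BJ)/def2-SVP in the gas phase.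

The atoms to watch are C1 with C4 and N3 with C2. At 19% of the stretch of the path in which the bonds change, the electronic energy at B3LYP-D3(BJ)/def2-SVP in the gas phase is 8.7 kcal/mol above the complex of the two partners, with C1-C4 at 2.29 Å (bond order 0.22), N3-C2 at 2.54 Å (0.15).

Back to C1-C4 and N3-C2 at a second point. At 97% of that stretch the energy is -81.2 kcal/mol, with C1-C4 at 1.46 Å (bond order 1.25), N3-C2 at 1.50 Å (1.15). The path goes on beyond the point at 97% of that stretch: the energy there is still 30.4 kcal/mol above the minimum at the product end of the path. The whole step carries a reaction energy that comes to -111.6 kcal/mol between the minima at the two ends of the path, in electronic energy at B3LYP-D3(BJ)/def2-SVP in the gas phase.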